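A: On seeing the structures the forecaster pictured one cyclic reorganisation of electrons.

B: Of which structures, exactly?

A: This step: `CC(=O)O[C:2]1=[CH:3][CH2:4]O[CH2:8]1>>CC(=O)O[c:2]1[cH:3][cH:4]o[cH:8]1.[H][H]`. The step drawn here, read from left to right, is a loss of dihydrogen from a five-membered ring (a 1,4-elimination across the ring).

B: What can anyone read off the drawing before any reasoning starts?

A: The ring has five atoms: C2, C3, C4, C8 and the oxygen. C2 and C3 share the double bond, and C2 bears the ester group. H4 sits on C4 and H8 sits on C8, and both of these carbons are bonded to the ring oxygen. H4-H8 forms. H4-C4 and C8-H8 break.

B: What did the forecaster make of the cost?

A: The forecaster reasoned that two strong carbon-hydrogen bonds must be largely broken before the new bond and the product ring pay back. It thought the ring oxygen would help a little. It expected the gain of the product ring to help as well. It still expected a costly step.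

B: Would the ester group matter to the geometry? C8 is the ring carbon next to C2.

A: The forecaster reasoned that the ester group should leave the transition state mildly asymmetric. It expected C8-H8 next to the substituted carbon to be somewhat less stretched than H4-C4. Both bonds should stretch beyond their normal length.

B: And its overall picture of the saddle point?

A: The forecaster reasoned that bond breaking and bond making should have come equally far. It concluded that the transition state would be central.

B: Then to the calculation, one bond at a time. What happens to H4-C4?

A: The path opens with an H4-C4 distance of 1.11 Å at the reactant end of the path and arrives at an H4-C4 distance of 1.51 Å at the transition state. The forecast of 1.49 Å for H4-C4 is 0.02 Å shorter than the calculated value and counts as a hit.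

B: Now the bond on the other side of the ring oxygen, C8-H8.

A: Here the path opens with a C8-H8 distance of 1.10 Å at the reactant end of the path and arrives at a C8-H8 distance of 1.51 Å at the transition state. The forecast of 1.43 Å for C8-H8 is 0.08 Å shorter than the calculated value and counts as a hit.

B: Set the two breaking bonds side by side for me.

A: H4-C4 at the transition state, 1.51 Å, and C8-H8, 1.51 Å, are about the same.

B: What about the two hydrogens themselves, the pair that must end up bonded?

A: The optimised saddle point has an H4-H8 distance of 1.06 Å at the transition state, and the molecule that leaves ends with an H4-H8 distance of 0.76 Å at the product end of the path.

B: Distances are one measure. How far has the bonding itself come?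

A: For that we need a convention: charges are IAO charges and bond orders are Wiberg bond orders in the IAO basis, at B3LYP-D3(BJ)/def2-SVP. The saddle point carries H4-C4 with a bond order of 0.46 at the transition state, C8-H8 with a bond order of 0.46 and H4-H8 with a bond order of 0.42.

B: And the carbon framework of the ring, which has to reorganise as well?

A: Around the ring the same structure has C4-C3 with a bond order of 1.25, C3-C2 with a bond order of 1.55 and C2-C8 with a bond order of 1.20.

B: Can you put those bond orders as progress along the change?

A: H4-C4 has made 50% of its change in bond order, and C8-H8 has made 50% of its change in bond order. H4-H8 has made 43% of its change in bond order. The three forming and breaking bonds have made 48% of their change in bond order on average.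

B: What happens to the charge on the two departing hydrogens?

A: On the first of them the path opens with 0.12 e on H4 at the reactant end of the path and comes to 0.00 e on H4 at the transition state. Its partner goes from 0.14 e on H8 at the reactant end of the path to 0.01 e on H8 at the transition state.

B: Is there any intermediate stop along the way, and how do the two breaking bonds move?

A: The path has a single stage, and along the path H4-C4 and C8-H8 change together. The calculation assigns a synchronicity of 0.95 at the transition state.

B: Where does that leave the saddle point on the path?

A: As to its position, the blind forecast that the transition state would be central holds: this is a central transition state.

B: Now the energy. On what footing do we count it?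

A: Energies are given in electronic energy at ωB97M-V/def2-TZVP//B3LYP-D3(BJ)/def2-SVP in the gas phase, unless something else is named, and a barrier is counted from the reactant at its lowest located minimum.

B: What separates the two sides of the reaction?

A: For the overall change the calculation has a reaction energy of 16.3 kcal/mol in electronic energy between the separate, relaxed molecules of the two sides at ωB97M-V/def2-TZVP//B3LYP-D3(BJ)/def2-SVP in the gas phase.

B: And the climb to the saddle point, how high does it go?

A: The computed climb comes out as a barrier of 55.9 kcal/mol in electronic energy above the reactant at its lowest located minimum at ωB97M-V/def2-TZVP//B3LYP-D3(BJ)/def2-SVP in the gas phase. The blind forecast of 49.0 kcal/mol for the barrier in electronic energy above the reactant at its lowest located minimum at ωB97M-V/def2-TZVP//B3LYP-D3(BJ)/def2-SVP in the gas phase lies 6.9 kcal/mol under the calculated value.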